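`COC(=O)C[C:8]#[N+:5][S-:1].FC(F)(F)[C:9]#[CH:4]`

The single change between the two structures is the group on C9 of the terminal triple bond: trifluoromethyl in `[CH:4]#[C:9]C(F)(F)F`, 2-furyl in `[CH:4]#[C:9]c1ccco1`. The other reactant, `COC(=O)C[C:8]#[N+:5][S-:1]`, is the same in both reactions and offers C8 and S1 at the two ends of its chain of three reacting atoms, with N5 between them. Each product carries a five-membered isothiazole ring. Two bonds form, C8-C9 and S1-C4. The varied group therefore stands directly on an atom that gains a bond, while C4, the neighbour of C9, carries a hydrogen in both members and gains the other new bond. How high is the barrier with each group? What do the two new bonds look like at each transition state, and what charge sits on the two carbons of the triple bond?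

In what comes next, unless something else is named, an energy here is an electronic energy at ωB97M-V/def2-TZVP on geometries from B3LYP-D3(BJ)/def2-SVP in the gas phase, and a barrier is counted from the separated molecules. Turning to the barrier itself, going from the trifluoromethyl member to the 2-furyl member raises the barrier in electronic energy above the separated molecules at ωB97M-V/def2-TZVP//B3LYP-D3(BJ)/def2-SVP in the gas phase by 1.3 kcal/mol, from 5.5 kcal/mol to 6.8 kcal/mol.

In the description of the saddle points, by bond order is meant the Wiberg bond order in the IAO basis, by charge the IAO charge, at B3LYP-D3(BJ)/def2-SVP. Where along the path does each saddle point stand? In the calculation, the transition state is early in both members. The bond to ask about next is C8-C9, the one that reaches the carbon bearing the varied group. The charges on C8 and S1, both atoms of the unchanged reactant, belong to the same question. Here the two members are about the same in the C8-C9 distance, the charge on C8 and the charge on S1, all at the transition state. At the carbon that bears hydrogen, S1-C4 at the transition state of the trifluoromethyl member, 2.67 Å, is longer than that bond at the transition state of the 2-furyl member, 2.61 Å.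

Where does the step end? Both paths run on to the isothiazole, and the reaction energy in electronic energy between the separate, relaxed molecules of the two sides at ωB97M-V/def2-TZVP//B3LYP-D3(BJ)/def2-SVP in the gas phase for the 2-furyl member, -91.4 kcal/mol, is higher than that for the trifluoromethyl member, -95.4 kcal/mol.

That leaves the two carbons of the triple bond, where the members stand side by side. On the carbon that carries the varied group, the charge on C9 at the transition state of the 2-furyl member, -0.10 e, is more positive than that at the transition state of the trifluoromethyl member, -0.16 e. On its neighbour, the charge on C4 at the transition state of the 2-furyl member, -0.19 e, is more negative than that at the transition state of the trifluoromethyl member, -0.14 e.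

Does the charge on C4 go along with the barrier here?

In this pair the lower barrier in electronic energy above the separated molecules at ωB97M-V/def2-TZVP//B3LYP-D3(BJ)/def2-SVP in the gas phase goes with the less negative charge on C4 at the transition state.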